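Start with what sits where in the drawn reactant, `C/[C:5](=[N:3]\O)[C:9](C)(C)[C:4]#N`. C5 carries a methyl group and is double-bonded to N3, and N3 carries a hydroxyl group, so this end of the molecule is an oxime. Next to C5 stands C9, a carbon with four carbon neighbours: two methyl groups, C5 itself, and C4, the carbon of a cyano group. None of the four atoms C4, N3, C5 and C9 bears a hydrogen. No formal charges are drawn, and the molecule holds no ring. This step takes that one molecule to one isomer, drawn here with labels: `C/[C:5](=[N:3]\O)[C:9](C)(C)[C:4]#N>>C[C:5]([N:3](O)[C:4]#N)=[C:9](C)C`. The steps of its class are taken from two public data sets and computed anew: those in which the same pattern of bonds between the same elements forms, breaks and changes in order. Four bonds change, all among C4, C9, C5 and N3. C9-C4 breaks and N3-C4 is the new bond, so the cyano group leaves C9 and ends on N3, two bonds away through C5. C9-C5 rises to a double bond. C5-N3 drops to a single bond. The carbon-nitrogen triple bond of the cyano group stands in both drawn structures, and it is attached through C4 on both sides. The hydroxyl group stays on N3, and the methyl groups stay where they were. At the saddle point the reacting atoms form a ring of four atoms: N3, C4, C9 and C5. The product is `C[C:9](C)=[C:5](C)[N:3](O)[C:4]#N`. New in it are a nitrogen that bears hydroxyl, cyano and C5, and a carbon-carbon double bond with three methyl groups and N3 as its substituents.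

The geometries come from B3LYP-D3(BJ)/def2-SVP; the barriers, electronic energies in the gas phase, count from the minimum at the reactant end of the path. At B3LYP/def2-SVP this step's barrier is 66.2 kcal/mol, at B3LYP-D3(BJ)/def2-SVP 66.9 kcal/mol: a move by +0.7 kcal/mol. That move has a median of -0.1 kcal/mol in its class (282 steps computed alike) and runs from -0.8 kcal/mol to +0.5 kcal/mol in eight of ten: this step lies over the upper end of that span. The class's median move, -0.1 kcal/mol, is small: what counts on a next step of this class computed alike is the allowance: the barrier at B3LYP/def2-SVP with the median added came within 0.7 kcal/mol of the barrier at B3LYP-D3(BJ)/def2-SVP in eight of ten or more of these steps. On this step itself 66.2 kcal/mol with the median added gives 66.1 kcal/mol, 0.8 kcal/mol from the 66.9 kcal/mol at B3LYP-D3(BJ)/def2-SVP: outside that allowance; without the median added the miss is 0.7 kcal/mol; this step is itself among the 282 steps counted.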